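One line of structures starts it: `FC(F)(F)O/[CH:8]=[CH:9]\[O:3][CH2:6][C:7]#[CH:4]>>FC(F)(F)O[C@@H:8]([CH:4]=[C:7]=[CH2:6])[CH:9]=[O:3]`. The forecaster thought at once of a single cyclic array of six atoms, with one pericyclic transition state and no intermediates.

The step drawn here, read from left to right, is a propargyl Claisen-type [3,3]-sigmatropic rearrangement to an allene.

What can be read off the drawing? In the reactant C8 carries the trifluoromethoxy group and is double-bonded to C9. C9 carries O3, O3 is joined to C6, and C6 is joined to C7, whose triple bond runs to C4. On the way to the product C8-C4 forms and O3-C6 breaks. As drawn, C9-O3 rises to a double bond, C8-C9 drops to a single bond, C6-C7 rises to a double bond, and C7-C4 goes from a triple to a double bond. That leaves C9 in a carbonyl group and C4, C7 and C6 as the allene.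

The forecaster reasoned that the groups at the reacting atoms would matter only modestly. An oxygen on C8 should donate a little electron density into the enol ether and should lower the barrier slightly. The fluorines were expected to pull the other way and largely cancel that effect. The forecaster thought the alkyne would be somewhat less willing than an alkene to bend into the allene geometry. The gas phase should offer no polar assistance. From all this the forecaster inferred a single figure for the free-energy barrier. The forecaster pictured a transition state in which O3-C6 would be stretched well beyond a single bond and C8-C4 would still be long. It reasoned that breaking would be somewhat more advanced than forming and that neither would be complete. It concluded that the transition state should be central.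

Each of those claims needs a number. What has to be known at the start is the stretch of the bond that breaks. The calculation starts from O3-C6 at 1.42 Å at the reactant end of the path. The optimised structure shows O3-C6 at 1.91 Å at the transition state. The forecast of 1.95 Å for O3-C6 was 0.04 Å too long, which counts as a hit.

What of the bond that forms? The product side supplies C8-C4 at 1.51 Å at the product end of the path. Then comes C8-C4 at 2.31 Å at the transition state. On this distance, the forecast of 2.25 Å for C8-C4 was 0.06 Å too short, which counts as a hit.

Now the climb, whose terms must be fixed before any energy can mean anything: barriers are counted from the reactant at its lowest located minimum; unless something else is named they are given in free energy (low modes after Grimme, 1 M), in the gas phase, at PBE0-D3(BJ)/def2-SVP//B3LYP-D3(BJ)/def2-SVP. How much of the answer hangs on the choice of method? The barrier in free energy (low modes after Grimme, 1 M) above the reactant at its lowest located minimum in the gas phase, always with the saddle point and the minima on both sides as optimised at B3LYP-D3(BJ)/def2-SVP, comes to 27.9 kcal/mol at B3LYP-D3(BJ)/def2-SVP, 29.2 kcal/mol at B3LYP/6-31G(d), 25.7 kcal/mol at B3LYP-D3(BJ)/6-31G(d), 27.4 kcal/mol at B3LYP-D3(BJ)/def2-TZVP and 30.4 kcal/mol at PBE0-D3(BJ)/def2-SVP. The blind forecast of 29.0 kcal/mol for the barrier in free energy (low modes after Grimme, 1 M) above the reactant at its lowest located minimum at PBE0-D3(BJ)/def2-SVP//B3LYP-D3(BJ)/def2-SVP in the gas phase was 1.4 kcal/mol too low, which counts as a hit.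

And how do the two ends of the step compare? The calculation has a reaction energy of -26.8 kcal/mol in free energy (low modes after Grimme, 1 M) between the separate, relaxed molecules of the two sides at PBE0-D3(BJ)/def2-SVP//B3LYP-D3(BJ)/def2-SVP in the gas phase.

The remaining questions need a yardstick: the bond orders are of Wiberg's kind, in the IAO basis and the charges are IAO charges, at B3LYP-D3(BJ)/def2-SVP. Does charge move on the atoms of the bond that breaks? The computed values begin with O3 with a charge of -0.33 e at the reactant end of the path and C6 with a charge of -0.05 e. Then come O3 with a charge of -0.40 e at the transition state and C6 with a charge of -0.14 e. What about the atoms of the bond that forms? Here the calculation begins with C8 with a charge of -0.01 e at the reactant end of the path and C4 with a charge of -0.20 e. Then come C8 with a charge of 0.02 e at the transition state and C4 with a charge of -0.18 e.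

How far has each bond come? For the two bonds on which the step turns, the optimised structure carries a C8-C4 bond order of 0.27 and an O3-C6 bond order of 0.44. Around the ring the calculation also has a C9-O3 bond order of 1.40, a C6-C7 bond order of 1.40 and a C8-C9 bond order of 1.46. Beside them stands a C7-C4 bond order of 2.47. Measured against the whole path, C8-C4 stands at 28% of its change in bond order. Likewise, O3-C6 stands at 53% of its change in bond order. At the transition state, C8-C4 is less advanced than O3-C6.

Where does that put the saddle point along the path? The two forming and breaking bonds have made 40% of their change in bond order on average at the transition state. The blind forecast that the transition state would be central holds: the transition state is central.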